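Let us put on the board what the forecaster could see, and what not. It had the drawn structures, the list of bonds that change, the method and the medium. It had no number from any calculation.

The reactant is `C[O:6][CH2:5][C@H:8](C)[C:4]#N`. The methoxy oxygen O6 is bonded to the methylene carbon C5, C5 is bonded to C8, and C8 carries a methyl group and the cyano group through C4. The products are propene, `C[CH:8]=[CH2:5]`, and `C[O:6][C:4]#N`. Between these pictures O6-C4 forms, C8-C4 breaks, C5-O6 breaks, and C8-C5 rises to a double bond. The four reacting atoms O6, C5, C8 and C4 make a ring of four at the saddle point.

Now the reasoning from the structures alone. The forecaster reasoned that a four-centre shift of this kind is electronically costly, because the two breaking bonds would get no help from a six-electron arrangement with a migrating hydrogen. It thought the cyano carbon a reasonable place for the oxygen to attach, and it thought the methyl group on C8 would steady the developing alkene a little. The forecaster judged that neither effect would count for much. On the geometry, the forecaster expected the bond from C5 to O6 to be stretched a good deal at the saddle point. It expected the new bond from O6 to C4 to stand at an intermediate length too, because the oxygen should have to come close to the cyano carbon before C8 could release it. With both bonds pictured at intermediate lengths, the forecaster concluded that making and breaking would go hand in hand and that the transition state should be central.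

We turn to the geometry that the calculation gives. The four-membered ring at the saddle point shows lengths of 1.50 Å for O6-C4 and 1.63 Å for C8-C4 and 1.95 Å for C5-O6 at the transition state.

How far has each bond changed there? A word on the yardstick comes before that: the bond orders are of Wiberg's kind, in the IAO basis and the charges are IAO charges, at B3LYP-D3(BJ)/def2-SVP on the data set's geometries. On the forming bond, O6-C4 stands at 63% of its change in bond order at the transition state. On the two breaking bonds, C5-O6 stands at 55% of its change in bond order, and C8-C4 stands at 27% of its change in bond order. Set side by side, the bond order of C8-C4 at the transition state, 0.75, is larger than that of C5-O6, 0.44. For the carbon-carbon bond that becomes the alkene, the calculation gives C8-C5 with a bond order of 1.17 at the transition state. Over the ring as a whole, on average the three forming and breaking bonds stand at 49% of their change in bond order, and the calculation gives a synchronicity of 0.78 at the transition state.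

Where does the charge sit in this ring? The calculation puts a charge of -0.32 e on O6 at the transition state and a charge of 0.22 e on C4. The two carbons of the alkene to be carry a charge of -0.15 e on C8 and a charge of -0.10 e on C5.

Now we need energies, and a convention for them: what follows is electronic energy at B3LYP-D3/TZVP in the gas phase wherever nothing else is named, with each barrier counted from the reactant as the data set optimised it on its own. The energies are the RGD1 data set's own, at B3LYP-D3/TZVP; the set assigned the saddle point to this reaction with a trained classifier and reports no path followed from it at a DFT level; bond orders and charges are ours, at B3LYP-D3(BJ)/def2-SVP on the data set's geometries. For the fragmentation the calculation gives a barrier of 74.7 kcal/mol in electronic energy at B3LYP-D3/TZVP in the gas phase (above the reactant as the data set optimised it on its own). Between the two sides it gives a 29.1 kcal/mol reaction energy in electronic energy at B3LYP-D3/TZVP in the gas phase (between the molecules of the two sides, each as the data set optimised it on its own). For the way back, propene and the cyanate recombining, it gives a 45.6 kcal/mol reverse barrier in electronic energy at B3LYP-D3/TZVP in the gas phase (above the separate products, each as the data set optimised it on its own).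

That leaves the items of the forecast, one at a time. On the height of the barrier: the blind forecast of 58.0 kcal/mol for the barrier in electronic energy at B3LYP-D3/TZVP in the gas phase (above the reactant as the data set optimised it on its own) was 16.7 kcal/mol too low. On the forming bond: the blind forecast of 1.90 Å for O6-C4 at the transition state was 0.40 Å too long. On the breaking carbon-oxygen bond: the forecast of 1.95 Å for C5-O6 was exactly right, which counts as a hit. On the position of the saddle point: the blind forecast that the transition state would be central holds: this is a central transition state.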